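On the left stand the alkyne `FC(F)[C:3]#[CH:1]`, with a difluoromethyl group on C3 and a hydrogen on C1, and the borane `C[BH:7]C`, with two methyl groups on B7 beside H7. On the right stands one molecule, `C[B:7](C)[C:3](C(F)F)=[CH2:1]`. The step drawn here, read from left to right, is a hydroboration of an alkyne by a free monomeric borane, boron and hydrogen adding to one side over four centres. Two bonds are new on the product side: C3-B7 ties boron to the alkyne carbon that bears the difluoromethyl group, and C1-H7 ties the boron's hydrogen to the terminal carbon. One bond is gone, B7-H7. The triple bond C3-C1 of the alkyne is drawn as a double bond in the product. The product's C1 is a methylene end carrying the former H7 and the hydrogen it had in the alkyne. The fluorine-bearing carbon is the direct neighbour of C3, so in the product it stands one atom from B7. The level is B3LYP-D3(BJ)/def2-SVP in the gas phase, for geometries and harmonic frequencies too; the two reaction energies told here are taken between the separate, relaxed molecules of the two sides, as the product side's energy less the reactant side's; throughout this class two molecules become one; each species counts as an ideal gas at 1 atm, 298.15 K. For this step the calculation gives a reaction energy of -60.8 kcal/mol in electronic energy and of -45.0 kcal/mol in free energy: its correction is +15.8 kcal/mol. The entropy term alone comes to +11.9 kcal/mol: the product is one molecule where two moved and turned freely, and that motion is now vibration; the remaining +3.9 kcal/mol of the correction comes from zero-point energy and thermal enthalpy. For the 22,021 computed steps of whatever class in which two molecules become one, the largest with 28 non-hydrogen atoms, the correction has a median of +18.1 kcal/mol, and four in five lie between +16.1 kcal/mol and +19.7 kcal/mol; a step of an unknown class can go by this: add 18.1 kcal/mol to its electronic reaction energy, give or take 2.0 kcal/mol. That count is mostly of cycloadditions, though, and a whole class of any kind can lie outside its margin, often at about 15 kcal/mol. +15.4 kcal/mol is the median correction of 104 counted steps of this one class; four in five of them lie from +13.8 kcal/mol to +16.6 kcal/mol; this step's own correction lies inside that range. Knowing the class sharpens the estimate: add 15.4 kcal/mol to the electronic reaction energy of a further step to reach the one in free energy, margin 1.6 kcal/mol, that range's farthest reach from its median; what the margin covers is the correction's spread, not the error of a reaction energy. The coarser rule, worked on this step, gives -42.7 kcal/mol where the calculation has -45.0 kcal/mol: 2.3 kcal/mol apart, outside the coarser rule's margin of 2.0 kcal/mol. With the class's median instead, -60.8 kcal/mol plus 15.4 kcal/mol makes -45.4 kcal/mol, 0.4 kcal/mol away from the computed -45.0 kcal/mol, inside the class's margin of 1.6 kcal/mol; the nearer estimate is the class's.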